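What does it take to turn the left side into the right side of `Fc1cccc(-[c:3]2[cH:11][cH:6][c:13]([O:8][CH2:4][CH:1]=[CH2:2])[cH:9][cH:7]2)c1>>Fc1cccc([C:3]2=[CH:11][C@H:6]([CH2:2][CH:1]=[CH2:4])[C:13](=[O:8])[CH:9]=[CH:7]2)c1`, and how high is the barrier on the way?

Let us begin with the bonds that have to be made and broken. One new bond forms, C6-C2, and one breaks, O8-C4. Now look at where those atoms sit. O8 is the ether oxygen, bonded to the ring carbon C13 and to C4, the methylene carbon of the allyl chain. That chain runs C4, C1, C2, with C2 as its terminal carbon. C6 is a ring carbon bonded to C13, and it bears a hydrogen in the reactant. So the allyl chain lets go of the oxygen at one end and takes hold of the ring at its other end. In the product the chain is attached to C6 through C2, and C4 is the methylene end of the double bond to C1.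

Walk the path from O8 round to C13: O8-C4 breaks, C4-C1 rises to a double bond, C1-C2 drops to a single bond, C6-C2 forms, C6-C13 drops to a single bond, and C13-O8 rises to a double bond. The ring bonds off that path change as well: C6-C11 drops to a single bond, C11-C3 rises to a double bond, and C7-C9 rises to a double bond. The benzene ring of the reactant has become a cyclohexadienone in the product, with the six carbons C3, C11, C6, C13, C9 and C7, double bonds at C11-C3 and C7-C9, and the carbonyl at C13. C3 still bears the fluorophenyl group, and that outer ring stays as drawn. All of these changes belong to the same step. At the saddle point the six atoms C6, C2, C1, C4, O8 and C13 form a ring in a chair shape, and the changes at C11, C3, C7 and C9 lie outside it.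

Now the height of that saddle point.

Energies are electronic, at B3LYP-D3(BJ)/def2-SVP; the barrier is counted from the minimum at the reactant end of the path; each number in a solvent rests on single points at the gas-phase geometries and is set against the gas phase; 0.5 kcal/mol or less counts as about the same. The calculation finds a barrier of 34.0 kcal/mol in the gas phase for this step. In acetonitrile the conductor-like model lowers the barrier by 1.8 kcal/mol and SMD lowers it by 1.3 kcal/mol. In toluene the conductor-like model lowers the barrier by 1.0 kcal/mol and SMD lowers it by 0.7 kcal/mol. In the conductor-like model the barrier comes out 0.8 kcal/mol lower in acetonitrile than in toluene. Charges are IAO charges. The labelled atoms are O8, the ring carbons C3, C6, C7, C9, C11 and C13, and the allyl carbons C4, C1 and C2; the bonds that change at them are C6-C2, O8-C4, C13-O8, C4-C1, C6-C13, C1-C2, C6-C11, C11-C3 and C7-C9. At the transition state the labelled atoms bear 0.19 e more charge, signs aside, than at the reactant end of the path. Take 100 steps computed alike whose labelled atoms bear over 0.10 e more charge, signs aside, at the transition state: acetonitrile in the conductor-like model lowers the barrier in 64 of them, leaves it about the same in 20 and raises it in 16; this step is among the 64 with the lower barrier; in SMD acetonitrile lowers this step's barrier.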